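Start with the bonds that have to be made and broken, and read them off the reaction as drawn: `C[n:8]1[n:3][n:7][c:6](CC(F)(F)F)[n:4]1>>C[N-:8][N+:4]#[C:6]CC(F)(F)F.[N:3]#[N:7]`. As drawn, from left to right, this step is a loss of dinitrogen from a 2,5-disubstituted tetrazole to a nitrile imine.

Which bonds go? Two of them: C6-N7 breaks and N8-N3 breaks. And which bonds are made? As drawn, no new bond joins two atoms that stand apart in the reactant. You can check that by walking round the ring of the reactant: you meet N8, N3, N7, C6 and N4, and then N8 again. That ring has five members, four nitrogen atoms and one carbon atom. Of its five bonds, the two named above are cut, and the other three, N3-N7, C6-N4 and N4-N8, join the same atoms on both sides of the arrow.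

Now cut the ring at those two places. What do you hold in your hands? Two fragments. One is the pair N3 and N7, and N3-N7 is drawn as the triple bond of dinitrogen. The other is the open chain N8, N4, C6, which is the nitrile imine. In that chain, C6-N4 is drawn as a triple bond, N4 carries a formal positive charge and N8 carries a formal negative charge. The tetrazole is drawn with no formal charges, and the two charges of the nitrile imine cancel.

What does this step bear at its reacting atoms? N8 bears a methyl group, on both sides of the arrow. C6 bears a methylene group, and that methylene group bears a trifluoromethyl group, which places the three fluorine atoms on a carbon one atom removed from C6. N3, N7 and N4 bear no substituent at all. Look at the neighbours too: N8 stands next to N3 and N4, and C6 stands next to N7 and N4. N4 therefore stands between the two substituted ring atoms, and the two bare nitrogen atoms N3 and N7 are the pair that leaves.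

At B3LYP-D3(BJ)/def2-SVP in the gas phase: electronic energies, counted from the minimum at the reactant end of the path; a bond's progress is the share made of its change in Wiberg bond order between the path's two ends. 45.1 kcal/mol up to the saddle point, +24.7 kcal/mol from end to end of the path. At the saddle point C6-N7 measures 1.81 Å (bond order 0.51) and N8-N3 measures 2.20 Å (bond order 0.31). The 74 steps of its class, computed alike, have a median of 68% for how far the two breaking bonds have come at the saddle point, and eight of ten lie between 67% and 71%; here it is 69% on the mean: this step lies inside that span. Halved at the median of their reaction energies, +20.4 kcal/mol, these steps show a median of 68% at the saddle points of the less uphill half and of 69% in the other half: within a point of each other: in this class the two halves do not part; this step is of the more uphill half. Three classes, computed alike and ordered by their median reaction energies, each with that median and, behind it, the median of how far the bonds have come at its saddle points: 233 steps of the kind a 1,3-dipolar cycloaddition of a diazo compound to an alkyne: -44.0 kcal/mol, 27%; 36 steps of the kind a transfer of two hydrogens from an amine borane to an imine: -19.1 kcal/mol, 38%; this step's own class, 74 steps: +20.4 kcal/mol, 68%. In this step's class the bonds have come within 3 points of the class's median in eight of ten or more of the steps: so much to allow for on a next step of the class.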